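The bonds to be made and broken stand in `CC[C:2](CC)=[N+:7](C)[BH3-:4]>>CC[CH:2](CC)[N:7](C)[BH2:4]`. H4-C2 forms. B4-H4 breaks. As drawn, from left to right, this step is a hydride shift from boron to carbon in the Lewis adduct of a borane and an imine. The step starts from the Lewis adduct of the borane and the imine, and the B-N bond stays; the saddle point and the path are computed here for that adduct alone, in the gas phase. The reactant is one molecule, neutral overall, with formal charges on two neighbouring atoms: N7 carries the positive charge and B4 the negative one. N7 is joined to C2 by a double bond, and by single bonds to B4 and to a methyl group. B4 has four bonds, three of them to hydrogen, H4 among them. C2 bears two ethyl groups and no hydrogen. On the product side, C2 has four single bonds, one of them to the former H4 and two to the ethyl groups. C2-N7 drops to a single bond. The product is an amine: N7 has three single bonds, to C2, B4 and the methyl carbon, and no formal charge. B4 has three bonds, two of them to hydrogen, and no formal charge. The geometries come from B3LYP-D3(BJ)/def2-SVP and stay the same at both levels; a reaction energy is the difference between the reactant and the product, each at its lowest located minimum; all energies are electronic energies in the gas phase. The reaction energy of this step is -25.3 kcal/mol at B3LYP-D3(BJ)/def2-SVP, -23.3 kcal/mol at B3LYP-D3(BJ)/def2-TZVP, a shift of +2.0 kcal/mol. Within the class, over 90 counted steps, the same change of level shifts the reaction energy by +1.3 kcal/mol in the median, by +0.9 kcal/mol to +1.6 kcal/mol in eight of ten; this step, one of those counted, lies over that span. On a further step of the class, add 1.3 kcal/mol to its reaction energy at B3LYP-D3(BJ)/def2-SVP to estimate the one at B3LYP-D3(BJ)/def2-TZVP, with a margin of 0.4 kcal/mol (how far that span reaches from its median); such a margin covers the move from one level to the other and says nothing of the error left at the second. For this step the rule yields -25.3 kcal/mol plus 1.3 kcal/mol, that is -24.0 kcal/mol; the value computed at B3LYP-D3(BJ)/def2-TZVP is -23.3 kcal/mol; the two values lie 0.7 kcal/mol apart, outside the margin.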